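Draw the methyl member and the whole series is in front of you: `C[C-:8]([CH:7]=[CH2:1])[N+:6](C)=[CH2:3]>>C[C:8]1=[CH:7][CH2:1][CH2:3][N:6]1C`. On C8 sit three things: the group that changes from member to member, the vinyl arm made of C7 and C1, and N6. N6 in turn carries a methyl group and the methylene end C3, joined to it by a double bond. As drawn, N6 bears a formal plus charge and C8 a formal minus charge. The starting molecule `C=C[C-](C)[N+](=C)C` carries both charges side by side and is neutral overall. The product `CC1=CCCN1C` has lost both formal charges and is a five-membered ring holding one nitrogen.

Every member makes the same change. One new bond forms, C3-C1, and it closes the ring. C8-C7 rises to a double bond. N6-C3 drops to a single bond. C7-C1 drops to a single bond. As drawn, no bond breaks and no atom leaves, and there is no partner molecule: everything happens inside one chain.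

What differs is the group on C8 and nothing else. C8 is bonded to both C7 and N6, while C1 and C3 each stand two bonds away from it. The varied group therefore never touches the new bond directly; it sits on the atom across the ring from it.

The twelve groups sort well by the atom that joins them to C8. Two members have a saturated carbon there: the methyl member and the tert-butyl member `[CH2:1]=[CH:7][C-:8]([N+:6](=[CH2:3])C)C(C)(C)C`, where that carbon carries three methyl groups of its own. One member has silicon there, the trimethylsilyl member `[CH2:1]=[CH:7][C-:8]([N+:6](=[CH2:3])C)[Si](C)(C)C`, and one has chlorine, the chloro member `[CH2:1]=[CH:7][C-:8](Cl)[N+:6](=[CH2:3])C`. The other eight have a ring carbon on C8. Among those, the phenyl member has a bare ring. The 4-methoxyphenyl, 4-nitrophenyl, 4-(trifluoromethyl)phenyl and 4-acetylphenyl members each carry one group on the ring position opposite the bond to C8. The 3-nitrophenyl member has its nitro group one ring position closer to that bond. The 4-pyridyl member has a ring nitrogen at the opposite position, and the pentafluorophenyl member has fluorine on all five free ring positions, including the two right next to the bond to C8.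

So the questions for the bench chemist are plain. How high is the climb to ring closure for each group? Do the groups sort by the atom on C8, by their size, or by where a ring substituent stands?

Unless something else is named, an energy here is an electronic energy at ωB97M-V/def2-TZVP on geometries from B3LYP-D3(BJ)/def2-SVP in the gas phase, and a barrier is counted from the reactant at its lowest located minimum. Start with the saturated carbons. The lowest barrier in electronic energy above the reactant at its lowest located minimum at ωB97M-V/def2-TZVP//B3LYP-D3(BJ)/def2-SVP in the gas phase in the series is 4.7 kcal/mol, for the tert-butyl member. The methyl member can then be set beside a ring with a nitro group: the barrier in electronic energy above the reactant at its lowest located minimum at ωB97M-V/def2-TZVP//B3LYP-D3(BJ)/def2-SVP in the gas phase for the methyl member, 11.0 kcal/mol, is higher than that for the 4-nitrophenyl member, 9.6 kcal/mol. Now the bare ring and its methoxy relative: the barrier in electronic energy above the reactant at its lowest located minimum at ωB97M-V/def2-TZVP//B3LYP-D3(BJ)/def2-SVP in the gas phase for the phenyl member, 8.8 kcal/mol, and that for the 4-methoxyphenyl member, 8.7 kcal/mol, are about the same. Silicon on C8 goes next to a ring with a trifluoromethyl group: the barrier in electronic energy above the reactant at its lowest located minimum at ωB97M-V/def2-TZVP//B3LYP-D3(BJ)/def2-SVP in the gas phase for the trimethylsilyl member, 8.5 kcal/mol, and that for the 4-(trifluoromethyl)phenyl member, 9.1 kcal/mol, are about the same. Moving the nitro group round the ring and swapping to a ring covered in fluorine gives this pair: the barrier in electronic energy above the reactant at its lowest located minimum at ωB97M-V/def2-TZVP//B3LYP-D3(BJ)/def2-SVP in the gas phase for the 3-nitrophenyl member, 9.9 kcal/mol, and that for the pentafluorophenyl member, 10.8 kcal/mol, are about the same. Of the two rings still open, the barrier in electronic energy above the reactant at its lowest located minimum at ωB97M-V/def2-TZVP//B3LYP-D3(BJ)/def2-SVP in the gas phase for the 4-pyridyl member, 9.1 kcal/mol, and that for the 4-acetylphenyl member, 9.3 kcal/mol, are about the same. The member still to place has chlorine on C8, and the calculation gives a barrier of 10.2 kcal/mol in electronic energy above the reactant at its lowest located minimum at ωB97M-V/def2-TZVP//B3LYP-D3(BJ)/def2-SVP in the gas phase for the chloro member. These barriers span a range of 6.3 kcal/mol between the lowest and the highest value of the barrier in electronic energy above the reactant at its lowest located minimum at ωB97M-V/def2-TZVP//B3LYP-D3(BJ)/def2-SVP in the gas phase in the series.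

How far has the ring closed when each molecule crosses the top? The charges are IAO charges and the bond orders are of Wiberg's kind, in the IAO basis, at B3LYP-D3(BJ)/def2-SVP. The transition state is early in all twelve members. The distance between the two closing carbons can be read directly from the optimised structures, and here are three groups of different kinds: C3-C1 measuring 2.50 Å at the transition state of the tert-butyl member, C3-C1 measuring 2.47 Å at the transition state of the methyl member and C3-C1 measuring 2.41 Å at the transition state of the pentafluorophenyl member.

Next, one charge at a time. What does the methylene end carry at the top of the climb, with a plain methyl on C8 and with a nitro-bearing ring there? The calculation has -0.28 e on C3 at the transition state of the methyl member, and beside it -0.22 e on C3 at the transition state of the 4-nitrophenyl member. And what about the atom that holds the varied group, before anything has happened? In rising order of the charge on C8 at the reactant end of the path: the trimethylsilyl member, -0.33 e; the chloro member, -0.05 e, and the pentafluorophenyl member, -0.05 e, and the tert-butyl member, -0.05 e, and the 3-nitrophenyl member, -0.04 e, and the 4-(trifluoromethyl)phenyl member, -0.04 e, and the 4-pyridyl member, -0.04 e, and the phenyl member, -0.04 e, and the 4-acetylphenyl member, -0.03 e, and the 4-methoxyphenyl member, -0.03 e, and the 4-nitrophenyl member, -0.03 e, and the methyl member, -0.03 e, about the same. Across the series the barrier in electronic energy above the reactant at its lowest located minimum at ωB97M-V/def2-TZVP//B3LYP-D3(BJ)/def2-SVP in the gas phase shows no usable straight-line relation with the charge on C8 at the reactant end of the path.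

That leaves the other end of the reaction, the finished ring. Now the reaction energies, group by group. With saturated carbon on C8 there is a reaction energy for the methyl member of -46.1 kcal/mol in electronic energy between the separate, relaxed molecules of the two sides at ωB97M-V/def2-TZVP//B3LYP-D3(BJ)/def2-SVP in the gas phase. The tert-butyl group brings a reaction energy for the tert-butyl member of -54.3 kcal/mol in electronic energy between the separate, relaxed molecules of the two sides at ωB97M-V/def2-TZVP//B3LYP-D3(BJ)/def2-SVP in the gas phase. Silicon on C8 gives a reaction energy for the trimethylsilyl member of -47.3 kcal/mol in electronic energy between the separate, relaxed molecules of the two sides at ωB97M-V/def2-TZVP//B3LYP-D3(BJ)/def2-SVP in the gas phase, and chlorine gives a reaction energy for the chloro member of -45.3 kcal/mol in electronic energy between the separate, relaxed molecules of the two sides at ωB97M-V/def2-TZVP//B3LYP-D3(BJ)/def2-SVP in the gas phase. The bare ring stands at a reaction energy for the phenyl member of -46.8 kcal/mol in electronic energy between the separate, relaxed molecules of the two sides at ωB97M-V/def2-TZVP//B3LYP-D3(BJ)/def2-SVP in the gas phase. Its methoxy relative comes in with a reaction energy for the 4-methoxyphenyl member of -47.0 kcal/mol in electronic energy between the separate, relaxed molecules of the two sides at ωB97M-V/def2-TZVP//B3LYP-D3(BJ)/def2-SVP in the gas phase. For the ring with a nitro group opposite C8 the calculation has a reaction energy for the 4-nitrophenyl member of -45.5 kcal/mol in electronic energy between the separate, relaxed molecules of the two sides at ωB97M-V/def2-TZVP//B3LYP-D3(BJ)/def2-SVP in the gas phase, and with that nitro group moved round there is a reaction energy for the 3-nitrophenyl member of -45.6 kcal/mol in electronic energy between the separate, relaxed molecules of the two sides at ωB97M-V/def2-TZVP//B3LYP-D3(BJ)/def2-SVP in the gas phase. The trifluoromethyl ring stands at a reaction energy for the 4-(trifluoromethyl)phenyl member of -46.3 kcal/mol in electronic energy between the separate, relaxed molecules of the two sides at ωB97M-V/def2-TZVP//B3LYP-D3(BJ)/def2-SVP in the gas phase. The acetyl ring comes in with a reaction energy for the 4-acetylphenyl member of -45.9 kcal/mol in electronic energy between the separate, relaxed molecules of the two sides at ωB97M-V/def2-TZVP//B3LYP-D3(BJ)/def2-SVP in the gas phase. A ring nitrogen gives a reaction energy for the 4-pyridyl member of -45.8 kcal/mol in electronic energy between the separate, relaxed molecules of the two sides at ωB97M-V/def2-TZVP//B3LYP-D3(BJ)/def2-SVP in the gas phase. The ring covered in fluorine brings a reaction energy for the pentafluorophenyl member of -43.3 kcal/mol in electronic energy between the separate, relaxed molecules of the two sides at ωB97M-V/def2-TZVP//B3LYP-D3(BJ)/def2-SVP in the gas phase.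

Does the reaction energy go along with the barrier here?

Among the twelve members, in every pair that differs in both, the lower barrier in electronic energy above the reactant at its lowest located minimum at ωB97M-V/def2-TZVP//B3LYP-D3(BJ)/def2-SVP in the gas phase goes with the lower reaction energy between the separate, relaxed molecules of the two sides; in nine further pairs the barrier differs though the reaction energy does not.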